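`CC(C)(c1ccc(F)cc1)[C:4]#[CH:8].Cl[B:2](Cl)[Cl:1]`

The bonds to be made and broken are C8-B2, C4-Cl1 and B2-Cl1, in this reaction: `CC(C)(c1ccc(F)cc1)[C:4]#[CH:8].Cl[B:2](Cl)[Cl:1]>>CC(C)(c1ccc(F)cc1)/[C:4](=[CH:8]/[B:2](Cl)Cl)[Cl:1]`. As drawn, from left to right, this step is a haloboration of an alkyne, boron and the halogen adding to one side over four centres.

Start with the alkyne. It is terminal: C8 carries one hydrogen beside its triple bond to C4. The remaining bond of C4 goes to a quaternary carbon, which bears two methyl groups and a phenyl ring with fluorine para to the point of attachment. The other molecule is boron trichloride, with B2 bonded to three chlorines. One of them is labelled Cl1, and that is the chlorine that ends up on carbon. Neither molecule carries a formal charge as drawn.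

Now the changes. C8-B2 forms, joining boron to the terminal carbon. B2-Cl1 breaks. C4-Cl1 forms at the internal carbon, the one attached to the quaternary centre. The bond C8-C4 is drawn triple in the alkyne and double in the product.

New in the product are the two bonds to the alkene carbons: C4 now bears Cl1 and the quaternary carbon, C8 bears B2 and its hydrogen, and B2 bears two chlorines beside C8. The drawing places B2 and Cl1 on the same side of the double bond.

The two barriers told here count from the separated molecules; in this class two molecules meet at the saddle point; all at B3LYP-D3(BJ)/def2-SVP, geometries and harmonic frequencies too, as ideal gases at 298.15 K and 1 atm each. From electronic to Gibbs free energy a barrier adds three changes: zero-point energy, thermal enthalpy, and entropy times minus the temperature. +12.8 kcal/mol: that is the correction of this step, whose barrier is 5.3 kcal/mol in electronic energy and 18.1 kcal/mol in free energy. Taken alone the entropy term amounts to +12.6 kcal/mol; joining two freely moving molecules into one unit at the saddle point trades translation and rotation for vibration. The corrections of 87 counted steps of the class have a median of +12.6 kcal/mol; four fifths lie from +11.2 kcal/mol to +13.9 kcal/mol; the step told here lies inside that range. For a further step of the class: its electronic barrier plus 12.6 kcal/mol, margin 1.4 kcal/mol: enough in at least four of five counted steps. This step's own sum, 17.9 kcal/mol, misses the computed 18.1 kcal/mol by 0.2 kcal/mol: inside the margin.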